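`C[C@H:2]1[S:8][CH:3]=[C:5]1F>>C/[CH:2]=[C:5](\F)[CH:3]=[S:8]`

`COc1ccc([C:5]2=[CH:3][S:8][C@@H:2]2C)cc1>>COc1ccc(/[C:5]([CH:3]=[S:8])=[CH:2]\C)cc1`

The two reactions shown share their class: either one, taken from left to right as drawn, is a four-electron ring opening of a 2H-thiete.

The single change between the two structures is the group on C5: a fluorine atom in the fluoro member, a 4-methoxyphenyl group in the 4-methoxyphenyl member. On the left-hand side of each reaction stands a four-membered ring of one sulfur atom and three carbon atoms. Its atoms run S8, C3, C5, C2 and back to S8, with a methyl group on C2. On the right-hand side stands an open chain with the sequence C2, C5, C3, S8, ending in sulfur. In both members the S8-C2 bond breaks, so the ring is gone. The C5-C2 bond rises to a double bond, and so does the S8-C3 bond, while the C3-C5 bond drops to a single bond. On both sides of each reaction the changed group is attached directly to C5, an atom whose bonds change: C5 is a ring atom on the left and the inner atom of the chain, between C2 and C3, on the right. In the 4-methoxyphenyl member a carbon of the benzene ring is bonded to C5, with the methoxy group para to that carbon.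

A difference of 1.0 kcal/mol or less is too close to call; above that, the lower reaction energy is the more negative or less positive one; gas phase and electronic energy are common to the four reaction energies; either member's reaction energy is a difference between the reactant and the product, each at its lowest located minimum: right-hand side less left-hand side; the same structures, those optimised at B3LYP-D3(BJ)/def2-SVP, are used at both levels.

The reaction energies at M06-2X/def2-TZVP are -4.9 kcal/mol (the fluoro member) and -0.6 kcal/mol (the 4-methoxyphenyl member); the two differ by 4.3 kcal/mol, with the fluoro member the lower.

At ωB97M-V/def2-TZVP the reaction energy of the fluoro member is -3.9 kcal/mol and that of the 4-methoxyphenyl member -0.1 kcal/mol, so that the fluoro member lies 3.8 kcal/mol lower.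

Subtracting the fluoro member's reaction energy from the 4-methoxyphenyl member's gives the energy of a formal exchange: the 4-methoxyphenyl member's reaction forwards, the fluoro member's backwards.

The fluoro member's reaction energy shifts by +1.0 kcal/mol between M06-2X/def2-TZVP and ωB97M-V/def2-TZVP; the 4-methoxyphenyl member's shifts by +0.5 kcal/mol; the difference between the two changes by 0.5 kcal/mol, from +4.3 kcal/mol to +3.8 kcal/mol.

For 120 counted pairs from 97 reactions of the class, 0.4 kcal/mol is the median size of a difference's change, 1.4 kcal/mol that of a reaction energy's shift; in eight pairs out of ten the change is 0.7 kcal/mol or less; ranking is possible at M06-2X/def2-TZVP for 87 pairs: at ωB97M-V/def2-TZVP the ranking comes out the same in 84, opposite in none, too close to call in 3; this pair was itself counted for the class.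

Given a further pair from this class, take the difference as it stands at M06-2X/def2-TZVP and use that value at ωB97M-V/def2-TZVP: eight pairs out of ten stay within 0.7 kcal/mol; the ranking is kept in 84 of 87 ranked pairs; a difference changes by 0.4 kcal/mol in the median, a reaction energy on its own shifts by 1.4 kcal/mol: at least twice as much; whether either level is right in itself, these counts do not say.

Held against that rule, this pair's difference changes by 0.5 kcal/mol, within the rule's 0.7 kcal/mol; the ranking is the same both times: the fluoro member lies lower at M06-2X/def2-TZVP and at ωB97M-V/def2-TZVP.

How often such an estimate holds was counted on some computed cases of the class; for further cases it may hold less often.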